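`CC[N+:3](=[CH2:9])[O-:2].CCC[C:4](C)=[CH2:7]`

Start with what hangs on the reacting atoms. The nitrone carbon C9 is a bare methylene, and its neighbour N3 carries an ethyl group as well as O2. On the alkene, C7 is a bare methylene end, while C4 carries a methyl group and a propyl group. The step as drawn is `CC[N+:3](=[CH2:9])[O-:2].CCC[C:4](C)=[CH2:7]>>CCC[C@:4]1(C)[CH2:9][N:3](CC)[O:2][CH2:7]1`. The step drawn here, read from left to right, is a 1,3-dipolar cycloaddition of a nitrone to an alkene. The new bonds are C9-C4 and O2-C7. They close a five-membered ring of C4, C9, N3, O2 and C7, and C4 ends up with four carbon neighbours. C9-N3 and C4-C7 each drop to a single bond.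

The forecaster reasoned that the nitrone carbon landing on the substituted C4 would be the less comfortable pairing for this alkene. From that one would expect a barrier somewhat above that of a parent nitrone with a simple terminal alkene. One would also expect a large release of energy, since two pi bonds would be traded for two sigma bonds. The forecaster reasoned that the quaternary ring carbon would take back part of that release.

From here on, unless the sentence names something else, read every energy as electronic energy at ωB97M-V/def2-TZVP on geometries from B3LYP-D3(BJ)/def2-SVP in the gas phase and every barrier as measured from the separated molecules. The plain answer for this saddle point is a barrier that comes to 16.9 kcal/mol above the separated molecules, in electronic energy at ωB97M-V/def2-TZVP//B3LYP-D3(BJ)/def2-SVP in the gas phase. The blind forecast of 17.0 kcal/mol for the barrier in electronic energy above the separated molecules at ωB97M-V/def2-TZVP//B3LYP-D3(BJ)/def2-SVP in the gas phase proved 0.1 kcal/mol too high, which counts as a hit.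

That figure is only the first of several for the same saddle point. Zero-point motion comes next, and that version is a barrier that comes to 18.2 kcal/mol above the separated molecules, in electronic energy with zero-point energy at ωB97M-V/def2-TZVP//B3LYP-D3(BJ)/def2-SVP in the gas phase. The enthalpy of activation is the heat a mole of reacting pairs must take up, at constant pressure, to get from the starting molecules to the transition state. For that quantity the calculation has a barrier that comes to 17.6 kcal/mol above the separated molecules, in enthalpy at ωB97M-V/def2-TZVP//B3LYP-D3(BJ)/def2-SVP in the gas phase. The step to free energy brings a barrier that comes to 31.4 kcal/mol above the separated molecules, in free energy (harmonic, 1 atm) at ωB97M-V/def2-TZVP//B3LYP-D3(BJ)/def2-SVP in the gas phase. Handling the low modes differently gives a barrier that comes to 31.7 kcal/mol above the separated molecules, in free energy (low modes after Grimme, 1 atm) at ωB97M-V/def2-TZVP//B3LYP-D3(BJ)/def2-SVP in the gas phase. A change of standard state then gives a barrier that comes to 29.8 kcal/mol above the separated molecules, in free energy (low modes after Grimme, 1 M) at ωB97M-V/def2-TZVP//B3LYP-D3(BJ)/def2-SVP in the gas phase. The harmonic counterpart is a barrier that comes to 29.5 kcal/mol above the separated molecules, in free energy (harmonic, 1 M) at ωB97M-V/def2-TZVP//B3LYP-D3(BJ)/def2-SVP in the gas phase.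

All of these count from the separated molecules. The other starting point is the complex of the two partners, the minimum at the reactant end of the path. Counted from there, the step has a barrier that comes to 21.3 kcal/mol above the complex of the two partners, in electronic energy at ωB97M-V/def2-TZVP//B3LYP-D3(BJ)/def2-SVP in the gas phase. On the free-energy side, the same starting point gives a barrier that comes to 24.2 kcal/mol above the complex of the two partners, in free energy (low modes after Grimme, 1 M) at ωB97M-V/def2-TZVP//B3LYP-D3(BJ)/def2-SVP in the gas phase.

Now to where the step leads. The calculation finds a -31.1 kcal/mol reaction energy between the separate, relaxed molecules of the two sides, in electronic energy at ωB97M-V/def2-TZVP//B3LYP-D3(BJ)/def2-SVP in the gas phase. The blind forecast of -34.0 kcal/mol for the reaction energy in electronic energy between the separate, relaxed molecules of the two sides at ωB97M-V/def2-TZVP//B3LYP-D3(BJ)/def2-SVP in the gas phase proved 2.9 kcal/mol too low. The path itself has a -26.3 kcal/mol reaction energy between the minima at the two ends of the path, in electronic energy at ωB97M-V/def2-TZVP//B3LYP-D3(BJ)/def2-SVP in the gas phase. The path also shows a -20.0 kcal/mol reaction energy between the minima at the two ends of the path, in electronic energy at B3LYP-D3(BJ)/def2-SVP in the gas phase.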